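Note to self: start from the groups on the reacting atoms in `c1ccc(O/[CH:4]=[CH:7]/[CH2:6][SiH3:5])cc1>>c1ccc(O[C@@H:4]([SiH3:5])[CH:7]=[CH2:6])cc1`. The reactant `[SiH3:5][CH2:6]/[CH:7]=[CH:4]/Oc1ccccc1` has a chain of three carbons, C4, C7 and C6, with silicon Si5 on its far end. C4 carries the phenoxy group through its oxygen, plus one hydrogen, and is doubly bonded to C7. C7 carries one hydrogen and otherwise has only its two chain neighbours. C6 is a methylene carbon, singly bonded to C7, and its fourth bond goes to Si5. Si5 carries three hydrogens, so this is the bare parent silyl group, with no carbon substituents on silicon. The two ends of the chain differ in what they bear: C4 has the oxygen, C6 has only hydrogens and silicon.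

The product `[CH2:6]=[CH:7][C@H:4]([SiH3:5])Oc1ccccc1` is built from the same atoms. C4 now carries four different groups: the phenoxy group, the silyl group, one hydrogen and C7, and it is drawn as a stereocentre with one configuration. C7 and C6 make up a terminal alkene, with C6 as the methylene end.

As drawn, from left to right, this step is a 1,3-silyl shift of an allylsilane.

Reading left to right, the silyl group moves from one end of the chain to the other. In the same step Si5-C6 breaks and Si5-C4 forms. C7-C4 drops to a single bond and C6-C7 rises to a double bond, so the double bond of the chain shifts by one position. Atom by atom: Si5 swaps C6 for C4 as its carbon neighbour; C4 swaps its double bond to C7 for a single bond plus the bond to Si5; C6 swaps its bond to Si5 for a double bond to C7; C7 keeps both chain neighbours and changes only its bond orders. Every chain carbon keeps its hydrogens: one on C4, one on C7, two on C6. The oxygen stays on C4 and the phenyl ring stays on the oxygen, and none of the bonds that change touches either. One molecule goes in and one comes out, an isomer of the first. Silicon and oxygen start at opposite ends of the chain and finish on the same carbon, C4.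

Counted from the minimum at the reactant end of the path, the energies are electronic, at B3LYP-D3(BJ)/def2-SVP in the gas phase; how far a bond has come is measured by the share made of its change in Wiberg bond order from end to end of the path. 53.4 kcal/mol up to the saddle point, +8.1 kcal/mol from end to end of the path. The saddle point in numbers: Si5-C4 2.31 Å (bond order 0.26) and Si5-C6 2.36 Å (bond order 0.24). On the mean the two forming and breaking bonds have come 52% of their way at the saddle point; the 45 steps of its class computed alike show a median of 52%, eight of ten between 50% and 54%: this step lies inside that span. Of these steps the half with a reaction energy of +4.2 kcal/mol or under has its saddle points at a median of 51%, the other half at 53%: in this class the bonds have come less far at the saddle points of the less uphill steps; this step is of the more uphill half. Beside two other classes computed alike, from the most downhill on, each with its median reaction energy and the median of how far the bonds have come at its saddle points: a 1,3-dipolar cycloaddition of an azomethine ylide to an alkyne, 123 steps: -67.2 kcal/mol, 21%; a [3,3]-sigmatropic rearrangement of an allylic imidate to an amide (the Overman type), 90 steps: -19.1 kcal/mol, 45%; this step's class, 45 steps: +4.2 kcal/mol, 52%. Over the steps of this step's class the bond in Si5-C4's place is the further along at the saddle point in 0 of every 100, the one in Si5-C6's place in 100; in 0 the two are level or no call can be made; in this step Si5-C6 is the further along. On a next step of this step's class allow for 2 points to either side of the class's median: eight of ten or more of its steps lie within that; less far the less uphill that next step is.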